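Notes to self on this cycloaddition, structures before anything else. The first partner is `C/[N+:2]([CH2-:1])=[CH:8]/C#N`. N2 carries the formal positive charge and a methyl group. On one side of N2 sits C1, a methylene end with the formal negative charge and nothing but hydrogens on it. On the other side sits C8, drawn with a double bond to N2, bearing one hydrogen and the cyano group. The second partner is `C[C:6]#[C:3]C=O`, an alkyne. C6 carries a methyl group and C3 carries the aldehyde group. The product is `C[N:2]1[CH2:1][C:6](C)=[C:3](C=O)[C@@H:8]1C#N`.

Reading the product against the two partners: C1 is now joined to C6, and C8 is now joined to C3. With N2 between C1 and C8, a five-membered ring closes, made of one nitrogen and four carbons. C8-C3 forms and C1-C6 forms. C3-C6, a triple bond in the alkyne, is drawn as a double bond in the ring, and N2-C8 drops from a double bond to a single bond. The formal charges of the first partner are gone in the product, and C8 has become a stereocentre that still holds the cyano group. The methyl group and the aldehyde group end up side by side on the ring's double bond.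

The two ends of each partner carry different groups, and that sets the questions I want answered by walking the path. Where in the stretch of bond changes does the transition state lie? How high is it? How long are the two new bonds there, and what are their bond orders? Do C1-C6 and C8-C3 change together, or one after the other?

Conventions, stated once. For the bonding numbers, bond orders are Wiberg bond orders in the IAO basis. For the energies, what follows is electronic energy at B3LYP-D3(BJ)/def2-SVP in the gas phase wherever nothing else is named, with each barrier counted from the complex of the two partners.

Starting from the reactant end, the thing to look at is the pair of carbon-carbon contacts at the top of the energy profile. In the calculation, at 23% of the stretch of the path in which the bonds change the electronic energy at B3LYP-D3(BJ)/def2-SVP in the gas phase is 7.7 kcal/mol above the complex of the two partners, with C8-C3 at 2.71 Å (bond order 0.12), C1-C6 at 2.17 Å (0.34). As for the location of the saddle point, the transition state comes at 23% of the stretch of the path in which the bonds change.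

Now the height itself. The optimised saddle point stands for a 7.7 kcal/mol barrier in electronic energy above the complex of the two partners at B3LYP-D3(BJ)/def2-SVP in the gas phase. A single-point energy on the same geometries gives an 8.8 kcal/mol barrier in electronic energy above the complex of the two partners at ωB97M-V/def2-TZVP//B3LYP-D3(BJ)/def2-SVP in the gas phase.

Next, move on toward the product end and look at the same two contacts again, with an eye on the cyano-bearing carbon and the aldehyde-bearing carbon. Further on, at 74% of the stretch of the path in which the bonds change the electronic energy at B3LYP-D3(BJ)/def2-SVP in the gas phase is 20.5 kcal/mol below the complex of the two partners, with C8-C3 at 1.94 Å (bond order 0.66), C1-C6 at 1.56 Å (0.94).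

That leaves the question of sequence between the two new bonds. The computed bond orders settle it: along the path C1-C6 changes before C8-C3.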